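Student: When `[H]/[N:3]=[N:8]\C` meets `C[CH:5]([NH2:7])[OH:2]`, which bonds change, and in what sequence do they do it?

Begin with the list of bonds. Two bonds have to be made: N3-H2 forms, and N8-N7 forms. Two have to be given up: H2-O2 breaks, and N7-C5 breaks. With labels the whole change is written `[H]/[N:3]=[N:8]\C.C[CH:5]([OH:2])[NH2:7]>>C[CH:5]=[O:2].C[N:8]([NH2:3])[NH2:7]`. Read the first partner, `[H]/[N:3]=[N:8]\C`: N3 and N8 are joined by a double bond, N3 carries a hydrogen and N8 a methyl group. Read the second, `C[CH:5]([OH:2])[NH2:7]`: C5 carries a methyl group, the hydroxyl group made of O2 and H2, and the amino group at N7. In the products the former H2 sits on N3 and the amino nitrogen N7 sits on N8, giving `C[N:8]([NH2:3])[NH2:7]`, while C5 and O2 remain as the carbonyl group of `C[CH:5]=[O:2]`. Alongside the four bonds made and broken, C5-O2 rises to a double bond and N8-N3 drops to a single bond. Trace the reacting atoms round: H2, O2, C5, N7, N8, N3 and back to H2. That is a ring of six atoms.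

Three things are open. Do the hydrogen transfer and the amino transfer go as one event? Where on the path is the top? How high is it?

Two conventions are needed for what comes next: by bond order is meant the Wiberg bond order in the IAO basis, and the level is B3LYP-D3(BJ)/def2-SVP in the gas phase and the energies are given in electronic energy, unless something else is named; a barrier is counted from the complex of the two partners.

Now walk along the path from the reactant end, watching the four distances in the ring. The calculation finds that at 2% of the stretch of the path in which the bonds change the electronic energy at B3LYP-D3(BJ)/def2-SVP in the gas phase is 15.2 kcal/mol above the complex of the two partners, with N3-H2 at 1.71 Å (bond order 0.14), N8-N7 at 2.24 Å (0.11), H2-O2 at 0.99 Å (0.74), N7-C5 at 1.47 Å (0.96).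

What about the hydrogen, which leaves one atom as it reaches another? Here along the path N3-H2 and H2-O2 change together. And does the new nitrogen-nitrogen bond keep pace with the loss of the hydroxyl hydrogen? The calculation gives that along the path H2-O2 and N8-N7 change together. That leaves the bond holding the amino group to carbon, and along the path N7-C5 lags behind N8-N7.

Where is the top? According to the calculation, the transition state lies at 39% of the stretch of the path in which the bonds change. The climb to it comes out as a barrier of 41.1 kcal/mol in electronic energy above the complex of the two partners at B3LYP-D3(BJ)/def2-SVP in the gas phase. On the same geometries the second method gives a barrier of 47.6 kcal/mol in electronic energy above the complex of the two partners at ωB97M-V/def2-TZVP//B3LYP-D3(BJ)/def2-SVP in the gas phase.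

Past the top, look again at the same four bonds, and especially at what still ties the amino nitrogen to C5. Toward the product end, at 76% of the stretch of the path in which the bonds change the electronic energy at B3LYP-D3(BJ)/def2-SVP in the gas phase is 26.0 kcal/mol above the complex of the two partners, with N3-H2 at 1.03 Å (bond order 0.84), N8-N7 at 1.44 Å (0.98), H2-O2 at 1.81 Å (0.07), N7-C5 at 1.98 Å (0.32).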